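`O=[C:4]1[C@@H:9]2[C@@H](c3ccccc3Cl)C[C@@H:2]([CH:5]=[CH:3]2)[O:6]1`

Read the drawing first, and trust nothing beyond it. C9 carries the carbonyl carbon C4 and stands next to the carbon that bears the chlorophenyl group. C2 carries the ester oxygen O6 and stands next to a methylene carbon. C3 and C5 are joined by a double bond and link C9 to C2 within a six-membered carbon ring, while C4 and O6 bridge that ring from C9 to C2.

The reaction as drawn, with labels on the reacting atoms, is `O=[C:4]1[C@@H:9]2[C@@H](c3ccccc3Cl)C[C@@H:2]([CH:5]=[CH:3]2)[O:6]1>>O=[C:4]=[O:6].Clc1ccccc1[C@H]1C[CH:2]=[CH:5][CH:3]=[CH:9]1`. As drawn, from left to right, this step is a retro-Diels-Alder loss of carbon dioxide from the bicyclic adduct of a 2-pyrone and an alkene.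

Two bonds break: C9-C4 and C2-O6. O6-C4 rises to a double bond in the carbon dioxide. C9-C3 and C5-C2 each rise to a double bond, and C3-C5 drops to a single bond.

From the structures one would expect both breaking bonds to go in a single concerted stage, with no intermediate on the path. The forecaster reasoned that the polar C2-O6 bond at an allylic carbon would lengthen first. The forecaster argued that developing delocalisation over C2, C5 and C3 would assist that cleavage. It thought the stiffer C9-C4 bond would follow. The transition state should sit roughly midway, with both bonds stretched and neither gone. The forecaster reasoned that the weaker polar bond should place the barrier slightly below that of an all-carbon analogue.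

How is the change of a bond to be measured? By bond order is meant the Wiberg bond order in the IAO basis. And how is height to be counted? Barriers are counted from the minimum at the reactant end of the path; unless something else is named they are given in electronic energy, in the gas phase, at B3LYP-D3(BJ)/def2-SVP.

Where do C2-O6 and C9-C4 stand partway up? At 27% of the stretch of the path in which the bonds change the electronic energy at B3LYP-D3(BJ)/def2-SVP in the gas phase is 23.8 kcal/mol above the minimum at the reactant end of the path, with C9-C4 at 1.59 Å (bond order 0.85), C2-O6 at 1.95 Å (0.59).

Where does the transition state lie? The transition state comes at 51% of the stretch of the path in which the bonds change. The blind forecast that the transition state would be central holds: the two breaking bonds have made 54% of their change in bond order at the transition state, on average: by that measure (under 40% early, over 60% late) it is central; where it lies on the way, in per cent of the stretch, is another measure.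

Do C2-O6 and C9-C4 change together, or one after the other? C2-O6 reaches half of its change at 38% of the stretch of the path in which the bonds change, while C9-C4 reaches half of its change at 60% of that stretch. Concerning the sequence, the blind forecast that C2-O6 would change before C9-C4 along the path holds: along the path C9-C4 lags behind C2-O6. The forecast that the path would run in one stage holds: the path runs in one stage.

How high is the pass that these atoms have to cross? The calculation gives a barrier of 38.6 kcal/mol in electronic energy above the minimum at the reactant end of the path at ωB97M-V/def2-TZVP//B3LYP-D3(BJ)/def2-SVP in the gas phase. Beside it stands a barrier of 31.9 kcal/mol in electronic energy above the minimum at the reactant end of the path at B3LYP-D3(BJ)/def2-SVP in the gas phase. The blind forecast of 30.0 kcal/mol for the barrier in electronic energy above the minimum at the reactant end of the path at B3LYP-D3(BJ)/def2-SVP in the gas phase came out 1.9 kcal/mol too low, which counts as a hit.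

How much of C9-C4 and C2-O6 is left past the transition state? At 76% of the stretch of the path in which the bonds change the electronic energy at B3LYP-D3(BJ)/def2-SVP in the gas phase is 23.4 kcal/mol above the minimum at the reactant end of the path, with C9-C4 at 2.08 Å (bond order 0.25), C2-O6 at 2.38 Å (0.07). At 76% of that stretch the path is not yet at its end: the energy there lies 31.3 kcal/mol above the minimum at the product end of the path. The calculation finds a reaction energy of -7.9 kcal/mol in electronic energy between the minima at the two ends of the path at B3LYP-D3(BJ)/def2-SVP in the gas phase.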